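I start with what the two paths share: the same two molecules and the same kind of ring at the end. Take `Fc1ccccc1[C:4]#[N+:9][S-:7]`. A fluorophenyl ring is bonded to C4, C4 is triple-bonded to N9, and N9 is bonded to S7. N9 carries a formal plus charge, S7 a formal minus charge. Then take `c1csc([CH:8]=[CH2:6])n1`. Here C6-C8 is the double bond. C6 is the bare methylene end, and C8 is the substituted carbon, carrying the thiazole ring.

The three-atom chain has two different ends, and the alkene has two different carbons. That leaves two pairings. Each product holds a five-membered ring. N9 stays between C4 and S7 in each, with C4 double-bonded to N9. C6-C8 drops to a single bond on each path, and C8 keeps its hydrogen and its thiazole ring.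

Now the fork. I write down the path with the substituted carbon at sulfur: `Fc1ccccc1[C:4]#[N+:9][S-:7].c1csc([CH:8]=[CH2:6])n1>>Fc1ccccc1[C:4]1=[N:9][S:7][C@H:8](c2nccs2)[CH2:6]1`. Here C4-C6 forms and S7-C8 forms, and the thiazole-bearing carbon ends up bonded to sulfur. I write down the path with the substituted carbon at carbon: `Fc1ccccc1[C:4]#[N+:9][S-:7].c1csc([CH:8]=[CH2:6])n1>>Fc1ccccc1[C:4]1=[N:9][S:7][CH2:6][C@H:8]1c1nccs1`. Here C4-C8 forms and S7-C6 forms, and the methylene carbon ends up bonded to sulfur.

What is open? How far have the new bonds come at each transition state? How high is each barrier? Which path does the calculation favour? I take these in turn.

I need a measure of bond change and of charge at the saddle points. The charges are IAO charges and the bond orders are of Wiberg's kind, in the IAO basis, at B3LYP-D3(BJ)/def2-SVP.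

I walk the substituted carbon at sulfur path to its saddle point. How far have C4-C6 and S7-C8 come there? On average the two forming bonds stand at 26% of their change in bond order at the transition state of the substituted carbon at sulfur path. And how is charge spread over the reacting carbons? The optimised structure has a charge of 0.10 e on C4, a charge of -0.31 e on C6 and a charge of -0.13 e on C8.

Now the same walk on the substituted carbon at carbon path. How far have C4-C8 and S7-C6 come? On average the two forming bonds stand at 32% of their change in bond order at the transition state of the substituted carbon at carbon path. And the reacting carbons here? This saddle point has a charge of 0.12 e on C4, a charge of -0.28 e on C6 and a charge of -0.19 e on C8.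

Where on the way do these two structures stand? The transition state is early in both paths.

I turn to heights now. What follows is electronic energy at ωB97M-V/def2-TZVP on geometries from B3LYP-D3(BJ)/def2-SVP in the gas phase wherever nothing else is named, with each barrier counted from the separated molecules. I set the two barriers side by side: from the substituted carbon at sulfur path to the substituted carbon at carbon path the barrier in electronic energy above the separated molecules at ωB97M-V/def2-TZVP//B3LYP-D3(BJ)/def2-SVP in the gas phase goes down by 3.4 kcal/mol, from 7.7 kcal/mol to 4.3 kcal/mol. That gives me the verdict on the fork: the substituted carbon at carbon path is favoured over the substituted carbon at sulfur path, of the paths computed.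

What about the two products? The reaction energy in electronic energy between the separate, relaxed molecules of the two sides at ωB97M-V/def2-TZVP//B3LYP-D3(BJ)/def2-SVP in the gas phase on the substituted carbon at sulfur path, -51.1 kcal/mol, and that on the substituted carbon at carbon path, -50.6 kcal/mol, are about the same.

Next I ask what sets the two saddle points apart. I begin with the progress of the new bonds. The mean share of their change in bond order that the two forming bonds have made at the transition state of the substituted carbon at sulfur path, 26%, is smaller than that at the transition state of the substituted carbon at carbon path, 32%. What about sulfur and the balance between the two new bonds? The two paths are about the same in the charge on S7 and the synchronicity, all at the transition state.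

A further pair of barriers belongs beside the gap, and I leave the two to stand next to each other. The barrier in electronic energy above the separated molecules at B3LYP-D3(BJ)/def2-SVP in the gas phase on the substituted carbon at sulfur path, 2.5 kcal/mol, is higher than that on the substituted carbon at carbon path, 0.5 kcal/mol.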